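`CC[C:6]([CH:5]=[CH2:4])=[N+:3]=[N-:8]`

An ethyl group and a vinyl group sit on C6, the carbon that also carries the diazo unit, and the terminal nitrogen of that unit is N8: `CC[C:6]([CH:5]=[CH2:4])=[N+:3]=[N-:8]>>CC[C:6]1=[CH:5][CH2:4][N:8]=[N:3]1`. As drawn, from left to right, this step is a 1,5-electrocyclisation of a vinyldiazo compound to a 3H-pyrazole. The reactant `[CH2:4]=[CH:5][C:6](CC)=[N+:3]=[N-:8]` is an open chain in which C6 is double-bonded to N3, N3 is double-bonded to N8, and C5 is double-bonded to the methylene end, C4. N3 carries a formal positive charge, and N8, which bears no substituent, a formal negative charge. The product `CC[C:6]1=[CH:5][CH2:4][N:8]=[N:3]1` is an uncharged five-membered ring. Its ring atoms run C6, C5, C4, N8, N3. The new bond is C4-N8, which joins the methylene carbon to the terminal nitrogen, and no link between two atoms is gone. C4-C5 drops to a single bond, C5-C6 rises to a double bond, and C6-N3 drops to a single bond. C5 bears one hydrogen and C4 bears two. The energies are electronic, in the gas phase; the geometries come from B3LYP-D3(BJ)/def2-SVP and stay the same at both levels; each reaction energy is taken between the reactant and the product, each at its lowest located minimum. At B3LYP/def2-SVP this step's reaction energy is -8.1 kcal/mol; at B3LYP-D3(BJ)/def2-SVP it is -8.0 kcal/mol; that is a shift of +0.1 kcal/mol. In this class, with 97 steps counted, the same change of level shifts the reaction energy by +0.4 kcal/mol in the median, by 0.0 kcal/mol to +0.7 kcal/mol in eight of ten; this step, one of those counted, lies inside that span. With a further step of this class in hand, add 0.4 kcal/mol to its reaction energy at B3LYP/def2-SVP to estimate the one at B3LYP-D3(BJ)/def2-SVP; the margin is 0.4 kcal/mol, as far as that span reaches from the median; the margin tells how well the one level can stand in for the other in this class, not how accurate either is. Applied to this step, the rule turns -8.1 kcal/mol into -7.7 kcal/mol (plus 0.4 kcal/mol); the calculation at B3LYP-D3(BJ)/def2-SVP has -8.0 kcal/mol, 0.3 kcal/mol away, inside the margin. This step's reaction energy is better taken from ωB97M-V/def2-TZVP, which on the same geometries gives -16.1 kcal/mol.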